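`C[N:4]=[N+:6]=[N-:3].C1C[CH:2]=[C:5](C2OCCO2)C1`

Trace the reaction between the azide and the ring alkene along its path, and state where the transition state lies and how high the barrier stands.

The bonds to be made are N4-C5 and N3-C2, in the reaction `C[N:4]=[N+:6]=[N-:3].C1C[CH:2]=[C:5](C2OCCO2)C1>>C[N:4]1[N:6]=[N:3][C@@H:2]2CCC[C@:5]12C1OCCO1`. Nothing has to be broken outright as drawn: C5-C2 drops to a single bond, and N4-N6 drops to a single bond. As drawn, from left to right, this step is a 1,3-dipolar cycloaddition of an azide to an alkene.

The structures show which atoms meet. In the azide, N4 carries the methyl group, N6 is the central nitrogen with the formal positive charge, and N3 is the terminal nitrogen with the formal negative charge. In the alkene, C2 and C5 are the two carbons of the double bond, and they belong to a carbocycle of five atoms. C2 bears a hydrogen. C5 bears the carbon of a second ring of five atoms, and that ring holds two oxygens. The nitrogen with the methyl group, N4, therefore ends up on the carbon with the second ring, and N3 ends up on C2. In the drawn product, N4, N6, N3, C2 and C5 make up a new ring of five atoms, which shares C5-C2 with the carbocycle. Both C2 and C5 are stereocentres there.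

Throughout, the level is B3LYP-D3(BJ)/def2-SVP in the gas phase, the energies are given in electronic energy and a barrier is counted from the complex of the two partners, unless something else is named. Likewise, charges are IAO charges and bond orders are Wiberg bond orders in the IAO basis.

Where on the path does the transition state lie? 41% of the stretch of the path in which the bonds change lies before the transition state. The atoms to look at there are N4, C5, N3 and C2. 41% into the stretch of the path in which the bonds change, the electronic energy at B3LYP-D3(BJ)/def2-SVP in the gas phase stands at 18.7 kcal/mol above the complex of the two partners; N4-C5 is 2.20 Å long (bond order 0.29), N3-C2 is 2.13 Å long (0.36).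

How far have the two forming bonds come at the transition state? The two forming bonds have made 33% of their change in bond order at the transition state, on average: by that measure (under 40% early, over 60% late) it is early; where it lies on the way, in per cent of the stretch, is another measure.

How high is the barrier? On this path the calculation gives an 18.7 kcal/mol barrier at B3LYP-D3(BJ)/def2-SVP in the gas phase, in electronic energy, above the complex of the two partners. Beside it stands a 22.7 kcal/mol barrier at ωB97M-V/def2-TZVP//B3LYP-D3(BJ)/def2-SVP in the gas phase, in electronic energy, above the complex of the two partners. The path runs in one stage.

Then N4-C5 and N3-C2 are worth a second look. 73% into the stretch of the path in which the bonds change, the electronic energy at B3LYP-D3(BJ)/def2-SVP in the gas phase stands at 5.6 kcal/mol above the complex of the two partners; N4-C5 is 1.89 Å long (bond order 0.66), N3-C2 is 1.75 Å long (0.78).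

The path goes on beyond the point at 73% of that stretch: the energy there is still 31.5 kcal/mol above the minimum at the product end of the path. For the whole step, the calculation has a -25.9 kcal/mol reaction energy at B3LYP-D3(BJ)/def2-SVP in the gas phase, in electronic energy, between the minima at the two ends of the path.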